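What sits at the reacting atoms is drawn in the reaction itself: `[H]/[C-:6]=[N+:3](\N)C(=C)C.C=[CH2:9]>>C=C(C)[N:3](N)[CH2:6][CH:9]=C`. What changes in this step is this: a carbon-carbon bond forms, a carbon-hydrogen bond forms, a carbon-hydrogen bond breaks and a carbon-nitrogen double bond becomes a single bond; the class of this step holds steps that start from two molecules, taken from a public data set and computed anew, that share one pattern of such changes with it. The sorting looks at the changing bonds and at which of them share an atom, at nothing beyond in the molecules; the members hold up to 10 non-hydrogen atoms.

What is the carbon partner? In `[H]/[C-:6]=[N+:3](\N)C(=C)C`, C6 carries one hydrogen and a formal negative charge, and a double bond joins it to N3, which carries a formal positive charge. N3 is the sole non-hydrogen neighbour of C6. N3 also bears an amino group and an isopropenyl group, and the isopropenyl carbon next to N3 holds a methyl group and a methylene end.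

What is the other molecule? `C=[CH2:9]` is ethene, with no formal charge on any atom. C9 is one of its two carbons, and H9 is one of the two hydrogens on C9. The sole non-hydrogen neighbour of C9 is the other ethene carbon, joined to it by a double bond.

Which bonds change between the named atoms? H9 passes from C9 to C6: C9-H9 breaks and C6-H9 forms. C6-C9 forms as well, joining the two molecules, and C6-N3 drops to a single bond. At the saddle point C6, C9 and H9 form a three-membered ring, and N3 lies outside it.

What is new in `C=[CH:9][CH2:6][N:3](N)C(=C)C`? An allyl group stands on N3. C6 now bears two hydrogens, one of them the former H9, and C9 bears C6 in place of H9. Neither C6 nor N3 carries a formal charge.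

B3LYP-D3(BJ)/def2-SVP for energies, geometries and harmonic frequencies alike, ideal gases at 298.15 K and 1 atm each; in this class two molecules meet at the saddle point, and barriers count from the separated molecules. To reach a free energy of activation the electronic barrier is corrected for zero-point energy, for thermal enthalpy and, through minus the temperature times its change, for entropy. The electronic barrier of this step, 17.4 kcal/mol, becomes 26.3 kcal/mol in free energy: the correction amounts to +8.9 kcal/mol. +10.0 kcal/mol is the entropy term by itself: where two molecules moved and turned freely, one unit does so at the saddle point, and the rest has become vibration.

In the 38 steps counted for this class the median correction is +9.3 kcal/mol, four in five from +7.8 kcal/mol to +10.6 kcal/mol; this step's correction lies inside that range. An estimate for a further step of the class: its electronic barrier and 9.3 kcal/mol on top, give or take 1.5 kcal/mol; at least four counted steps in five bear that out. For this step the sum is 26.7 kcal/mol, the computed barrier 26.3 kcal/mol: a gap of 0.4 kcal/mol, inside the margin. B3LYP-D3(BJ)/def2-SVP puts this step's electronic barrier too low: on the same geometries ωB97M-V/def2-TZVP gives 25.4 kcal/mol.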